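The drawn reaction, `c1(cccc(/[CH:8]=[CH:3]/C=O)c1)OCCc1ccccc1.[cH:1]1[cH:2]o[cH:7][cH:6]1>>C(COc1cc([C@H:8]2[C@H:3](C=O)[C@@H:2]3[CH:1]=[CH:6][C@H:7]2O3)ccc1)c1ccccc1`, puts a formyl group on C3 and an aryl ring on C8, the two carbons of the substrate's double bond. That ring carries a phenethyl ether tail. In the furan, C2 and C7 sit next to the ring oxygen, with C6 and C1 between them.

This is a Diels-Alder reaction.

Which bonds change? C8-C7 forms and C3-C2 forms. C3-C8 turns into a single bond, C7-C6 and C1-C2 drop to single bonds, and C6-C1 becomes double. In the product the ring oxygen bridges C7 and C2.

How hard should the step be? The forecaster had the drawings, the changing bonds, the method and the questions, but no number. The forecaster reasoned that furan would be a poor diene, since it would give up the stabilisation of its ring. With one formyl group and no acid, the dienophile should be only moderately activated. Conjugation of the aryl group with the alkene should stabilise the reactant and slow the step. The forecaster also expected binding between the two partners to add to the climb. The forecaster inferred its figure for the barrier from these points.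

What should the transition state look like? The forecaster reasoned that the formyl group would make C8 the electrophilic end of the alkene. The bond to C8 should then run ahead of the other, with C8-C7 shorter than C3-C2. The aryl group was expected to moderate that difference by stabilising developing radical or cationic character at C8. The origin of coordinates and energies is a neural network potential named OrbMol v2. The potential was built to copy ωB97M-V/def2-TZVPD. Geometries and energies both include a correction from a small network taught on similar steps at the potential's target DFT level.

How far apart are the reacting carbons at the saddle point? The optimised structure shows lengths of 2.06 Å for C8-C7 and 2.12 Å for C3-C2 at the transition state. The guess of 2.08 Å for C8-C7 turned out 0.02 Å too long. On the other forming bond, the guess of 2.35 Å for C3-C2 lay 0.23 Å too long.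

A further question concerns the bonds themselves. Here charges and Wiberg bond orders were computed with GFN2-xTB. The forming bonds carry a C8-C7 bond order of 0.41 in the transition state and a C3-C2 bond order of 0.34. The substrate's own double bond shows a C3-C8 bond order of 1.36. The furan ring shows a C7-C6 bond order of 1.29, a C6-C1 bond order of 1.57 and a C1-C2 bond order of 1.29.

Which partner gives electrons? The furan has given up electron density at the transition state, and the substrate has taken up electron density at the saddle point.

How high is the climb? For the energies, gas-phase electronic energy is meant, counted from the partners' complex. The step comes out with a 26.7 kcal/mol barrier. The blind guess of 27.0 kcal/mol for the barrier lay 0.3 kcal/mol too high. The start is one located arrangement of the partners, in one conformer, which need not be the lowest.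

What separates the two sides in energy? The computation yields a reaction energy of -3.0 kcal/mol, between the minima at either end. The carbonyl group on the alkene lies under the diene (endo), and the other approach is not told here.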